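In `CC(C)(C)/[CH:8]=[O+:3]/[BH3-:4]>>CC(C)(C)[CH2:8][O:3][BH2:4]`, the carbon C8 carries a tert-butyl group and one hydrogen, and a double bond joins it to O3. Beyond O3 stands the boron B4, which holds three hydrogens, H4 among them. The formal charges sit on neighbouring atoms: plus on O3, minus on B4. The carbon next to C8 is the central carbon of the tert-butyl group, which bears three methyl groups and no hydrogen.

The step drawn here, read from left to right, is a hydride shift from boron to carbon in the Lewis adduct of a borane and a carbonyl compound.

How many molecules take part? One. The carbonyl part and the borane part of the reactant are joined by the B4-O3 bond, and the product as drawn is a single molecule too. Neither structure holds a ring.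

Which bonds change? B4 and C8 are both bonded to O3, so H4 passes between two atoms that share a neighbour. The B4-H4 bond breaks and the H4-C8 bond forms. The C8-O3 double bond drops to a single bond. The B4-O3 bond is drawn single on both sides.

What does each reacting atom bear in the product? C8 now holds two hydrogens beside the tert-butyl group. O3 is a neutral oxygen with single bonds to C8 and B4. B4 is a neutral boron with two hydrogens left on it.

What stays as it was? The tert-butyl group is drawn alike on both sides, and its three methyl groups take no part in the bond changes.

Both barriers are electronic energies in the gas phase, counted from the reactant at its lowest located minimum, on geometries from B3LYP-D3(BJ)/def2-SVP. This step's barrier is 13.5 kcal/mol at M06-2X/def2-TZVP and 13.6 kcal/mol at ωB97M-V/def2-TZVP: it moves by +0.1 kcal/mol. The class's own record, 120 steps computed alike: a median move of 0.0 kcal/mol, eight of ten from -0.3 kcal/mol to +0.4 kcal/mol: this step lies inside that span. The class's median move, 0.0 kcal/mol, is small: what counts on a next step of this class computed alike is the allowance: the barrier at M06-2X/def2-TZVP with the median added came within 0.4 kcal/mol of the barrier at ωB97M-V/def2-TZVP in eight of ten or more of these steps. For this step too the sum came within the allowance: 13.5 kcal/mol, 0.1 kcal/mol from its barrier at ωB97M-V/def2-TZVP; with nothing added the two barriers lie 0.1 kcal/mol apart; this step is one of the 120 steps counted.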